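What does the step `c1cc([C:1]#[N+:6][N-:3][C:5]2=[C:2]([CH3:4])CCC2)ccn1>>c1cc(/[CH:1]=[N:6]/[N:3]=[C:5]2/CCC[C:2]2=[CH2:4])ccn1` do to its bonds, and how high is its barrier?

H4-C1 forms and H4-C4 breaks: H4 leaves the methyl carbon C4 and ends on C1, the nitrile carbon, which carries the pyridine ring. As drawn, from left to right, this step is a [1,6] shift of hydrogen from a methyl group, cis to the dipole on the far carbon of the vinyl group, to the nitrile carbon of an N-vinyl nitrile imine, giving an azine. This shift is one of two rival steps of this nitrile imine, and this calculation does not show it to beat the other, ring closure to a 4H-pyrazole. The drawn structures also rewrite the chain between the two carbons. C4-C2 rises to a double bond, C5-N3 rises to a double bond, and C2-C5 drops to a single bond. N6-C1 is drawn triple in the reactant and double in the product. The vinyl group of the reactant is part of a five-membered ring.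

Three questions stand open. Where does the moving hydrogen stand at the saddle point? How far has each bond to it come there? What charge does it carry on the way?

The path starts with H4-C4 at 1.11 Å at the reactant end of the path and ends with H4-C1 at 1.10 Å at the product end of the path. Between these stands the saddle point, with lengths of 1.38 Å for H4-C1 and 1.35 Å for H4-C4 at the transition state. The charges are IAO charges and the bond orders are of Wiberg's kind, in the IAO basis, at B3LYP-D3(BJ)/def2-SVP. In bond order, the optimised structure has H4-C1 with a bond order of 0.43 at the transition state and H4-C4 with a bond order of 0.49. Along the chain, the same structure shows C4-C2 with a bond order of 1.27, C5-N3 with a bond order of 1.29 and C2-C5 with a bond order of 1.46. H4-C1 has made 46% of its change in bond order, and H4-C4 has made 48% of its change in bond order. H4-C4 and H4-C1 are about equally far along at the transition state. As for its place on the path, this is a central transition state, and along the path the bonds change in one stage.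

For the moving hydrogen, the calculation has H4 with a charge of 0.13 e at the reactant end of the path and H4 with a charge of 0.12 e at the transition state. The carbon that gives it up has C4 with a charge of -0.39 e at the reactant end of the path and C4 with a charge of -0.34 e at the transition state. The carbon that receives it has C1 with a charge of 0.04 e at the reactant end of the path and C1 with a charge of -0.01 e at the transition state.

How high is the saddle point, and where does the step end? Here energies are given in free energy (harmonic, 1 atm) at ωB97M-V/def2-TZVP//B3LYP-D3(BJ)/def2-SVP in the gas phase and a barrier is counted from the minimum at the reactant end of the path, unless something else is named. The calculation gives a barrier that comes to 23.8 kcal/mol in free energy (harmonic, 1 atm) above the minimum at the reactant end of the path at ωB97M-V/def2-TZVP//B3LYP-D3(BJ)/def2-SVP in the gas phase. The path closes with a reaction energy of -28.7 kcal/mol in free energy (harmonic, 1 atm) between the minima at the two ends of the path at ωB97M-V/def2-TZVP//B3LYP-D3(BJ)/def2-SVP in the gas phase.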